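The trifluoromethyl member: `C[C@:7]12C[C@H](C(F)(F)F)[C@H:4]([CH:9]=[N:2]1)[N:3]=[N:5]2>>C[C:7]1=[N:2][CH:9]=[CH:4][C@@H](C(F)(F)F)C1.[N:3]#[N:5]`. The hydrogen member: `C[C@@:7]12CC[C@@H:4]([CH:9]=[N:2]1)[N:3]=[N:5]2>>C[C:7]1=[N:2][CH:9]=[CH:4]CC1.[N:3]#[N:5]`.

The pair shown is made of two reactions of a single class: each time, from left to right as drawn, a retro-Diels-Alder loss of dinitrogen from the bridged adduct of an azine and an alkene or allene.

The two reactions differ at one ring carbon: the trifluoromethyl member carries a trifluoromethyl group there, and the hydrogen member carries a hydrogen atom in its place. The left-hand side of each reaction is one bicyclic molecule with two bridgeheads, C7, which bears a methyl group, and C4. Three two-atom bridges join these bridgeheads: N5 and N3, linked by a double bond; N2 and C9, linked by a double bond; and a methylene carbon on C7 bonded to the varied carbon on C4. The right-hand side of each reaction is two molecules: dinitrogen, made of N3 and N5, and a six-membered ring with one nitrogen, made of C7, N2, C9, C4 and the two carbons of the third bridge. The bonds C7-N5 and N3-C4 are gone. N5-N3 rises to a triple bond, C7-N2 and C4-C9 each rise to a double bond, and C9-N2 drops to a single bond. On the left-hand side, the varied carbon is next to C4 and two bonds from C7. On the right-hand side, it is next to C4, now one end of a double bond, and again two bonds from C7.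

Lower means more negative or less positive, and a lower member is named only where the two differ by more than 1.0 kcal/mol; the reaction energies compared are electronic ones, for the gas phase; either member's reaction energy is a difference between the separate, relaxed molecules of the two sides: right-hand side less left-hand side; at neither level is a structure relaxed again: reactants and products stand as optimised at B3LYP-D3(BJ)/def2-SVP. The trifluoromethyl member has a reaction energy of -32.7 kcal/mol at B3LYP-D3(BJ)/def2-SVP, the hydrogen member one of -31.6 kcal/mol; the difference comes to 1.1 kcal/mol, and the lower value belongs to the trifluoromethyl member. The trifluoromethyl member's reaction energy at ωB97M-V/def2-TZVP amounts to -35.6 kcal/mol, the hydrogen member's to -34.3 kcal/mol: the trifluoromethyl member is lower in reaction energy by 1.3 kcal/mol. Subtracting the trifluoromethyl member's reaction energy from the hydrogen member's gives the energy of a formal exchange: the hydrogen member's reaction forwards, the trifluoromethyl member's backwards. The shifts from B3LYP-D3(BJ)/def2-SVP to ωB97M-V/def2-TZVP are -2.9 kcal/mol (the trifluoromethyl member) and -2.7 kcal/mol (the hydrogen member); the difference was +1.1 kcal/mol and becomes +1.3 kcal/mol: a change of 0.2 kcal/mol. From 385 reactions of this class 416 pairs were formed and counted: signs aside, the median is 3.1 kcal/mol for a reaction energy's shift and 0.2 kcal/mol for a difference's change, and 0.5 kcal/mol bounds the change in eight pairs out of ten; of 191 pairs with a lower member at B3LYP-D3(BJ)/def2-SVP, that member is still the lower at ωB97M-V/def2-TZVP in 168, the other one in none, and the call is too close in 23; this pair is one of the pairs counted for the class. If a pair is a new one of this class, the difference at B3LYP-D3(BJ)/def2-SVP serves as the estimate at ωB97M-V/def2-TZVP, to within 0.5 kcal/mol eight times out of ten; the lower member stays the lower in 168 of 191 pairs that can be ranked; single reaction energies are shifted at least twice as much, 3.1 kcal/mol against 0.2 kcal/mol in the median; the 0.5 kcal/mol reflects how the differences scatter, not how accurate either level is. The rule, applied to this pair, misses by 0.2 kcal/mol, within the 0.5 kcal/mol allowed; the ranking is the same both times: the trifluoromethyl member lies lower at B3LYP-D3(BJ)/def2-SVP and at ωB97M-V/def2-TZVP.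

How often such an estimate holds was counted on some computed cases of the class; for further cases it may hold less often.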